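Which bonds does the step `C/[CH:8]=[C:7](\C(F)F)[O:3][B:6](C)C.[CH2:5]=[O:9]>>C[C@@H:8]([C:7](C(F)F)=[O:3])[CH2:5][O:9][B:6](C)C` make and break, and what stands at its reacting atoms?

On the left, `C/[CH:8]=[C:7](\C(F)F)[O:3][B:6](C)C` carries a difluoromethyl group and O3 on C7, a methyl group and one hydrogen on C8, and two methyl groups on B6 beside O3; its partner `[CH2:5]=[O:9]` is formaldehyde, in which C5 bears two hydrogens and a double bond to O9. The step drawn here, read from left to right, is an aldol addition of a boron enolate to an aldehyde over a ring of six in which boron passes from the enolate's oxygen to the aldehyde's.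

On the right stands one molecule, `C[C@@H:8]([C:7](C(F)F)=[O:3])[CH2:5][O:9][B:6](C)C`. C8-C5 forms, joining the methyl-bearing carbon of the enolate to the carbon of formaldehyde. B6-O9 forms as well and O3-B6 breaks, so boron ends on the oxygen that came from formaldehyde. The product is a ketone at C7: C7-O3 rises to a double bond, and C8-C7 drops to a single bond. O9-C5 drops to a single bond, leaving C5 a methylene group between C8 and O9. C8 now holds four different groups, a hydrogen, a methyl group, C7 and C5, and is drawn as a stereocentre with one configuration.

The two levels differ in how the energy is computed, not in the structures: the geometries are those of B3LYP-D3(BJ)/def2-SVP; by reaction energy is meant the difference between the separate, relaxed molecules of the two sides; all energies are electronic energies in the gas phase. This step's reaction energy is -32.8 kcal/mol at B3LYP-D3(BJ)/def2-SVP and -28.5 kcal/mol at B3LYP-D3(BJ)/def2-TZVP; the shift is +4.3 kcal/mol. Over 54 counted steps of this class, the shift has a median of +4.9 kcal/mol, eight of ten from +3.9 kcal/mol to +5.6 kcal/mol; among those counted, this step lies inside that span. On a further step of the class, the class's rule gives that step's reaction energy at B3LYP-D3(BJ)/def2-TZVP as the one at B3LYP-D3(BJ)/def2-SVP plus 4.9 kcal/mol, with a margin of 1.0 kcal/mol (how far that span reaches from its median); the margin is on the shift between the two levels alone, not on how accurate either level is. For this step the rule yields -32.8 kcal/mol plus 4.9 kcal/mol, that is -27.9 kcal/mol, against -28.5 kcal/mol at B3LYP-D3(BJ)/def2-TZVP; the two values lie 0.6 kcal/mol apart, inside the margin.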